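How high is the barrier when this cobalt complex passes its hydrogen to the alkene? Begin with the drawing, which gives the start and the end of the step. `[CoH:5]<-1(<-[P:6](C)(C)C)(<-[C-]#[O+])(<-[CH:4](c2sc(-c3cn([C@H]4C[C@@H]([C@@H](CO)O4)O)c([nH]c3=O)=O)cc2)=[CH2:1]1)<-[C-:2]#[O+]>>[Co:5](<-[C-:2]#[O+])(<-[P:6](C)(C)C)([CH2:1][CH2:4]c1sc(cc1)-c1cn(c(=O)[nH]c1=O)[C@@H]1O[C@H](CO)[C@H](C1)O)<-[C-]#[O+]`. As drawn, the step is an insertion of an alkene into a cobalt-hydrogen bond that gives the linear alkyl. At the start Co5 bears H5 directly and holds C1 and C4 side-on, with C1 at the open end of the alkene. C4 bears a thiophene ring, and a uracil nucleoside sits at the far side of that ring. C4-H5 forms, and Co5-H5 and Co5-C4 pass into an agostic contact. The ligands of Co5 at the start include trimethylphosphine and two carbon monoxide ligands. Both geometries and energies were taken from a neural network potential named OrbMol v2; OrbMol v2 imitates ωB97M-V/def2-TZVPD, and a small network trained at this level on like steps corrected both geometries and energies. At the start P6 stands opposite H5 on Co5, and at the end it still stands opposite H5. At the start the alkene is already lined up with the bond from Co5 to H5.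

The forecaster was given the structures, the type of step, the method and a remark on the start, but no number. The forecaster judged that the strong push from the phosphine made H5 fairly hydridic and loosely held, while the carbonyls kept the metal electron-poor enough to hold the alkene only moderately. It reasoned that little reorganisation was needed, and it expected an easy migration of H5 to C4 over a modest barrier. It noted that the metal ended on the less hindered carbon, but it counted two losses: the conjugation between the alkene and the thiophene ring, and a coordinatively unsaturated alkyl helped only partly by a weak agostic contact. It judged that the new carbon-hydrogen and metal-carbon bonds compensated for these losses, and it expected a step slightly uphill, with the distant nucleoside mattering little. For the saddle point it pictured a hydride bridging toward C4, with the bond from Co5 to H5 only modestly stretched and H5 still far from C4, reasoning that near-thermoneutral shifts keep the hydrogen by the metal.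

Now turn to the calculation. The measure is gas-phase electronic energy, from the first minimum. The answer to the opening question is a barrier of 3.9 kcal/mol. The barrier is that of one starting conformer. Here is the first verdict: on the barrier the forecaster said 9.0 kcal/mol, which is 5.1 kcal/mol too high. The profile also holds a barrier of 4.9 kcal/mol for the way back. The step ends 1.0 kcal/mol below its start. The second verdict follows: on the end minus the start the forecaster said 1.0 kcal/mol, which is 2.0 kcal/mol too high.

Next, follow the moving hydrogen. Co5-H5 goes from 1.48 Å through 1.50 Å at the top to 1.66 Å, and at the top C4-H5 is 1.63 Å, at the finish 1.21 Å. For C4-H5 at the saddle the guess came to 1.72 Å, 0.09 Å too long, and the forecast of 1.53 Å for Co5-H5 in the transition state ended up 0.03 Å too long. Then look at the carbon that receives it. At the top Co5-C4 measures 2.13 Å; it is 2.20 Å at the outset and 2.16 Å at the finish. At the end H5 and C4 are held by Co5 in an agostic contact that is not drawn. C4-C1 passes from 1.37 Å at the outset to 1.41 Å at the top and to 1.49 Å at the finish, and Co5-C1 is 2.05 Å at the top and 1.96 Å at the finish. Co5-P6 goes from 2.18 Å through 2.16 Å at the top to 2.13 Å, and at the outset Co5-C2 is 1.76 Å, at the top 1.79 Å, at the finish 1.82 Å.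

Finally, keep the limits of this picture in view. The complex was computed as a singlet at all three points. Just this step of the cycle was computed. Forms with the ligands rearranged were not computed, and no other reactive group of the molecule was tried. Electronic energies contain no zero-point energy, while a hydrogen moves in this step. The drawing fixed which carbon ends on cobalt, and the calculation did not choose it.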